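Bonds first: in `O=[C:6]=[N:5][CH:7](O)O>>O=[CH:6][N:5]=[C:7](O)O` we have to make C6-H7 and break C7-H7. Let us read the board slowly. On the left, C7 carries two hydroxyl groups, the hydrogen H7 and the nitrogen N5, and N5 is joined to C6, which holds its oxygen by a double bond. On the right, the former H7 is bonded to C6, and C7 keeps both hydroxyl groups. C7-N5 rises to a double bond. N5-C6 drops to a single bond. The hydrogen has to pass from C7 to C6, with N5 between them. At the saddle point the reacting atoms form a ring of four atoms.

We have one set of structures for this: the saddle point and the minima on both sides stand as optimised at B3LYP-D3(BJ)/def2-SVP in gas phase, and every other level is a single point on those structures. So our questions are plain. How high is the barrier for this passage of H7? What do the other levels give on the same structures? How far does each of them differ from the level of the geometry? And what do we write down for the reaction energy?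

Energies are given in electronic energy at B3LYP-D3(BJ)/def2-SVP in the gas phase, unless something else is named, and a barrier is counted from the minimum at the reactant end of the path. We start the column on the board with a barrier in electronic energy above the minimum at the reactant end of the path at B3LYP-D3(BJ)/def2-SVP in the gas phase that comes to 55.7 kcal/mol. Beneath it we write a barrier in electronic energy above the minimum at the reactant end of the path at B3LYP/def2-SVP//B3LYP-D3(BJ)/def2-SVP in the gas phase that comes to 56.1 kcal/mol. The remaining single point brings a barrier in electronic energy above the minimum at the reactant end of the path at ωB97M-V/def2-TZVP//B3LYP-D3(BJ)/def2-SVP in the gas phase that comes to 56.5 kcal/mol.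

Now the reaction energies, in a column of their own and in the same order. At the top stands a 1.6 kcal/mol reaction energy in electronic energy between the minima at the two ends of the path at B3LYP-D3(BJ)/def2-SVP in the gas phase. Next comes a 1.9 kcal/mol reaction energy in electronic energy between the minima at the two ends of the path at B3LYP/def2-SVP//B3LYP-D3(BJ)/def2-SVP in the gas phase. The column closes with a 3.1 kcal/mol reaction energy in electronic energy between the minima at the two ends of the path at ωB97M-V/def2-TZVP//B3LYP-D3(BJ)/def2-SVP in the gas phase.

Back to the barrier, and to the distance between the columns' entries, one level at a time. In electronic energy in the gas phase, the change from B3LYP-D3(BJ)/def2-SVP to B3LYP/def2-SVP//B3LYP-D3(BJ)/def2-SVP moves the barrier, counted from the minimum at the reactant end of the path, by 0.4 kcal/mol, which counts as about the same. We turn to the remaining level. In electronic energy in the gas phase, the change from B3LYP-D3(BJ)/def2-SVP to ωB97M-V/def2-TZVP//B3LYP-D3(BJ)/def2-SVP moves the barrier, counted from the minimum at the reactant end of the path, by 0.9 kcal/mol, which counts as about the same.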